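`CC(C)/[N:6]=[CH:9]/[O:3][C:5](C)=O>>CC(C)[N:6]([C:5](C)=O)[CH:9]=[O:3]`

`C[C:5](=O)[O:3]/[CH:9]=[N:6]/Cc1ccccc1>>C[C:5](=O)[N:6](Cc1ccccc1)[CH:9]=[O:3]`

Read from left to right, both reactions drawn here are of one class: each is a Mumm rearrangement.

Both the isopropyl member and the benzyl member share one working core. An acetyl group sits on O3, O3 is bonded to C9, C9 carries a single hydrogen, and C9 is double-bonded to N6. C5 is the carbonyl carbon of that acetyl group, and it also bears a methyl group and its own carbonyl oxygen. In each reaction N6-C5 forms and O3-C5 breaks, which hands the acetyl group from O3 across to N6. C9-O3 rises to a double bond and C9-N6 drops to a single bond. C9 and O3 end up as a formyl group on N6.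

The one group that is changed stands on N6, an atom that takes up a new bond. In the isopropyl member, N6 is bonded to a carbon bearing two methyl groups and a hydrogen. In the benzyl member, N6 is bonded to a methylene carbon bearing a phenyl ring, and that ring stands one carbon away from N6. Each product is a formamide whose nitrogen bears the acetyl group and the member's own group.

Two barriers that lie 1.0 kcal/mol or less apart count as too close to call; either member's barrier starts from the reactant at its lowest located minimum; the energies at both levels rest on the geometries optimised at B3LYP-D3(BJ)/def2-SVP; the numbers compared are electronic energies in the gas phase.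

For the isopropyl member the barrier at B3LYP-D3(BJ)/def2-SVP is 23.5 kcal/mol, for the benzyl member it is 22.7 kcal/mol: the two lie 0.8 kcal/mol apart, too close to call.

The isopropyl member comes to a barrier of 23.2 kcal/mol at B3LYP-D3(BJ)/def2-TZVP, the benzyl member to one of 21.9 kcal/mol: the benzyl member has the lower one, by 1.3 kcal/mol.

The barriers move by -0.3 kcal/mol for the isopropyl member and by -0.8 kcal/mol for the benzyl member between B3LYP-D3(BJ)/def2-SVP and B3LYP-D3(BJ)/def2-TZVP; with its sign, as the benzyl member's barrier less the isopropyl member's, the gap reads -0.8 kcal/mol and then -1.3 kcal/mol: a move of 0.5 kcal/mol.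

Across 136 counted pairs of 109 reactions in this class, 0.5 kcal/mol is the median size of a barrier's move and 0.2 kcal/mol that of a gap's; eight of ten gaps move by 0.4 kcal/mol or less; the order that is called at B3LYP-D3(BJ)/def2-SVP, in 70 pairs, stands at B3LYP-D3(BJ)/def2-TZVP in 67, is turned round in none and is too close to call in 3; this pair is among those counted.

Should a further pair of this class come up, the gap at B3LYP-D3(BJ)/def2-TZVP is estimated as the gap at B3LYP-D3(BJ)/def2-SVP, plus or minus 0.4 kcal/mol in eight cases of ten; a barrier by itself moves by 0.5 kcal/mol in the median, at least twice as far as a gap (0.2 kcal/mol); these numbers are on the change of level alone, not on how true either level is.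

This pair's own move of the gap, 0.5 kcal/mol, lies beyond the 0.4 kcal/mol of eight in ten; at B3LYP-D3(BJ)/def2-SVP the two are too close to call; at B3LYP-D3(BJ)/def2-TZVP the benzyl member has the lower barrier.

How often such an estimate holds was counted on some computed cases of the class; for further cases it may hold less often.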